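The bonds to make in `CC[C:6]#[N+:7][S-:9].FC(F)(F)[C:4]#[CH:5]>>CC[c:6]1[n:7][s:9][cH:5][c:4]1C(F)(F)F` are C6-C4 and S9-C5, and the bonds that give up bond order are C6-N7 and C4-C5. As drawn, from left to right, this step is a 1,3-dipolar cycloaddition of a nitrile sulfide to an alkyne.

As drawn, the step breaks no bond outright. The nitrile sulfide brings a chain of three reacting atoms, C6, N7 and S9. C6 carries the ethyl group, attached through its methylene carbon, and has a triple bond to N7. N7 carries the formal positive charge and is bonded to S9. S9, at the end of the chain, carries the formal negative charge. The alkyne brings two reacting atoms, C4 and C5, joined by a triple bond. C4 carries the trifluoromethyl group, and C5 is the terminal carbon, with one hydrogen on it. C6 and C4 bear no hydrogen.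

The new bonds join the two ends of the chain to the two alkyne carbons. C6 bonds to C4, which puts the carbon bearing the ethyl group next to the carbon bearing the trifluoromethyl group. S9 bonds to C5, which puts the sulfur on the carbon that has the hydrogen. The drawn product closes a ring of five atoms, in the sequence C6, N7, S9, C5, C4 and back to C6. The ethyl group stays on C6 and the trifluoromethyl group stays on C4, now as substituents on neighbouring ring atoms. The bond between nitrogen and sulfur remains in place and becomes part of the ring.

Two further bonds change without being made or broken. C6-N7, drawn triple in the nitrile sulfide, and C4-C5, drawn triple in the alkyne, are both ring bonds in the product, and their bond orders go down. The formal charges on N7 and S9 are gone in the product, which is drawn neutral at every atom. How far have C6-C4 and S9-C5 come at the saddle point of this step, and where does that stand among the steps of its class?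

How far a bond has come means the share that it has made of its change in Wiberg bond order between the path's two ends; energies are electronic, at B3LYP-D3(BJ)/def2-SVP, in the gas phase, counted from the complex of the two partners. This step's barrier is 9.1 kcal/mol and its reaction energy -79.8 kcal/mol. The saddle point has C6-C4 at 2.41 Å (bond order 0.19) and S9-C5 at 2.67 Å (bond order 0.26). 18%: so far, on the mean, the two forming bonds have come at the saddle point; over 205 steps of the class, computed alike, the median is 18%, and the middle eight tenths run from 16% to 20%: this step lies inside that span. These steps split at their median reaction energy, -75.4 kcal/mol: the more downhill half has its saddle points at a median of 17%, the other half at 19%: in this class the bonds have come less far at the saddle points of the more downhill steps; this step is of the more downhill half. From class to class: of the 87 classes computed alike, the third whose median reaction energies are the most downhill (-107.9 kcal/mol to -31.5 kcal/mol) has its classes' saddle points at a median of 27%, the middle third 39%, the third at the uphill end (-9.5 kcal/mol to +39.7 kcal/mol) 51%; this step's class, at -75.4 kcal/mol, is of the first third; for related steps textbooks know this direction, the more downhill the earlier the saddle point, as the Hammond postulate. In this step's class the bonds have come within 2 points of the class's median in eight of ten or more of the steps: so much to allow for on a next step of the class; less far the more downhill that next step is.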